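`C[CH:1](O[C:5](=O)[OH:9])[CH:3]=O`

C1 carries a methyl group, a hydrogen, the formyl carbon C3 and an oxygen that links it to C5, the carbon of a carbonate monoester, in the step `C[CH:1](O[C:5](=O)[OH:9])[CH:3]=O>>C[CH:1]1O[C:5]1=O.O=[CH:3][OH:9]`. Sorted by what happens to the bonds, this step stands with steps that start from one molecule, from two public data sets, recomputed alike, in which likewise a carbon-carbon bond forms, a carbon-oxygen bond forms, a carbon-carbon bond breaks and a carbon-oxygen bond breaks. The sorting looks at the changing bonds and at which of them share an atom, at nothing beyond in the molecule; the members hold up to 10 non-hydrogen atoms. The reactant `C[CH:1]([CH:3]=O)O[C:5](=O)[OH:9]` is a single open-chain molecule: C3 bears a hydrogen and a carbonyl oxygen, and C5 bears a carbonyl oxygen, the linking oxygen and the hydroxyl oxygen O9. Of the four reacting atoms, C1 and C3 are neighbours, C5 stands two bonds from C1 through the linking oxygen, and O9 stands next to C5. Across the step C1-C3 breaks, which parts the formyl carbon from C1, and C5-O9 breaks, which parts the hydroxyl oxygen from C5. At the saddle point C1, C3, O9 and C5 form a ring of four atoms. The new bond C1-C5 closes a three-membered ring of C1, the linking oxygen and C5 in the lactone `CC1OC1=O`. The new bond C3-O9 gives formic acid `O=[CH:3][OH:9]`, in which C3 bears a hydrogen, a carbonyl oxygen and the hydroxyl oxygen. Gas phase, electronic energies, barriers from the minimum at the reactant end of the path; the geometries come from B3LYP-D3(BJ)/def2-SVP. This step's barrier is 94.5 kcal/mol at B3LYP/def2-SVP and 94.1 kcal/mol at B3LYP-D3(BJ)/def2-SVP: it moves by -0.4 kcal/mol. In its class, 95 steps computed alike, the same change comes to -0.6 kcal/mol in the median and to between -1.2 kcal/mol and 0.0 kcal/mol in eight of ten: this step lies inside that span. For a next step of this class computed alike, add the class's median to its barrier at B3LYP/def2-SVP and allow 0.6 kcal/mol either way for the barrier at B3LYP-D3(BJ)/def2-SVP: of the steps counted, eight of ten or more bear that out. Left as it stands, this step's 94.5 kcal/mol at B3LYP/def2-SVP lies 0.4 kcal/mol from its barrier at B3LYP-D3(BJ)/def2-SVP; the class's median added gives a sum of 93.9 kcal/mol, 0.2 kcal/mol away: within the allowance. The 95 steps counted include this step.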